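What sits on the atoms that react? Start from the reaction as drawn: `COC(=O)[C:7]1=[C:4](c2ccoc2)[C@@H:8]2O[C@H:3]1[CH:5]=[CH:2]2>>COC(=O)[C:7]#[C:4]c1ccoc1.o1[cH:8][cH:2][cH:5][cH:3]1`. The step drawn here, read from left to right, is a retro-Diels-Alder loss of an alkyne from a 7-oxanorbornadiene to a furan.

Which groups stand on the substituted double bond of the reactant, `COC(=O)[C:7]1=[C:4](c2ccoc2)[C@H:8]2[CH:2]=[CH:5][C@@H:3]1O2`? C7 bears the ester group, a methyl ester joined to C7 through its carbonyl carbon. C4 bears a furan ring, joined through a ring carbon that has no bond to the ring oxygen. Neither C7 nor C4 carries a hydrogen.

What lies next to that double bond? C4 is bonded to C8, and C7 is bonded to C3. C8 and C3 are the two bridgehead carbons: each bears one hydrogen, and each is bonded to the bridging oxygen. The furan substituent thus stands next to C8, and the ester group next to C3. C2 is bonded to C8, and C5 to C3. C2 and C5 bear one hydrogen each and are joined to each other by the second double bond of the bicycle.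

Which bonds break? There are two, C8-C4 and C3-C7. Each joins a bridgehead carbon to a carbon of the substituted double bond. Nothing new is joined in this step: every other change is one of order, between atoms already bonded.

What becomes of the two fragments? C7 and C4 leave as the alkyne `COC(=O)[C:7]#[C:4]c1ccoc1`. C7-C4, a double bond in the reactant, rises to a triple bond. The remaining atoms, the bridging oxygen with C8, C2, C5 and C3, already form a five-membered ring in the reactant, and this ring comes away as the furan `[cH:5]1[cH:2][cH:8]o[cH:3]1`. Written with alternating bonds, that furan has C8-C2 and C5-C3 as double bonds, and C2-C5 drops to a single bond. C8, C2, C5 and C3 each keep one hydrogen, and this ring carries no substituent.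

What stays as it was? The furan substituent is drawn alike on both sides and remains on C4. The ester group remains on C7. The bridging oxygen keeps its bonds to C8 and C3.

Energies are electronic, at B3LYP-D3(BJ)/def2-SVP in the gas phase, counted from the minimum at the reactant end of the path; how far a bond has come means the share made of its change in Wiberg bond order between the path's two ends. The step has a barrier of 38.4 kcal/mol and a reaction energy of +14.0 kcal/mol. At the saddle point C8-C4 measures 2.32 Å (bond order 0.31) and C3-C7 measures 2.10 Å (bond order 0.38). At the saddle point the two breaking bonds have come 64% of their way on the mean; its class, 90 steps computed alike, has a median of 60%, with eight of ten from 59% to 62%: this step lies over the upper end of that span. Halved at the median of their reaction energies, +11.2 kcal/mol, these steps show a median of 60% at the saddle points of the less uphill half and of 61% in the other half: within a point of each other: in this class the two halves do not part; this step is of the more uphill half. Its class beside two others computed alike, in the order of their median reaction energies; each gives that median and the median of how far the bonds have come at the saddle points: a 1,3-dipolar cycloaddition of a nitrile imine to an alkene, 273 steps: -56.0 kcal/mol, 23%; a hetero-Diels-Alder reaction of a heterodiene with an alkene, 165 steps: -29.0 kcal/mol, 35%; this step's class, 90 steps: +11.2 kcal/mol, 60%. A next step of this step's class has 2 points to allow for around the class's median: eight of ten or more of its steps keep within that.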